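The forecaster could see the two drawn structures, the list of bonds that change, and the question asked. It could see no energy, no distance and no bond order from the calculation.

What do the structures show? The reactant is `[H]/N=C(/N)[C:3](=[C:9]=C)[C-:8]=[NH2+:7]`. C3 carries three things: an amidine group, the allene unit that begins at C9, and C8, which is drawn with a negative formal charge and is doubly bonded to N7, drawn with a positive one. The product is `[H]/N=C(/N)[C:3]1=[C:8]([NH2:7])[C:9]1=C`. Here C3, C8 and C9 make up a ring of three atoms, N7 is a plain amino group, and C9 keeps its double bond to the outer methylene carbon. C8 and C9 are both attached to C3, so a single new bond closes the ring. C8-C9 forms. C8-N7 drops to a single bond, C3-C8 rises to a double bond, and C3-C9 drops to a single bond.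

How high a barrier did the forecaster reach? The forecaster reasoned that two things pull against each other. Building a small ring with an outer double bond should cost energy, and it thought that the twisting needed to bring C8 round to C9 would add to that cost. Against this, the forecaster argued that the reactant carries separated formal charges and that collapse to a neutral product would give energy back. It reasoned that this cancelling of charge would push the step along, so the barrier was expected to be moderate.

Where did it put the transition state? The forecaster thought that C8 and C9 would already lie close in the reactant, since both hang on C3. The new bond was expected to stand roughly midway between that starting separation and the final ring bond. The forecaster pictured a geometry in the middle of the path.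

Now the calculation, beginning with the geometry. The saddle point has a ring of three reacting atoms and a single imaginary frequency of 448i cm-1, and the path has a single stage. For the closing bond the calculation gives a C8-C9 distance of 1.92 Å at the transition state, against a C8-C9 distance of 1.43 Å at the product end of the path. On this length, the blind forecast of 2.00 Å for C8-C9 at the transition state is 0.08 Å longer than the calculated value and counts as a hit.

How far have the bonds come at that point? A word on the measures: bond orders are Wiberg bond orders in the IAO basis and charges are IAO charges, at B3LYP-D3(BJ)/def2-SVP. The calculation gives a bond order of 0.45 for C8-C9 at the transition state, and C8-C9 has covered 41% of the way to its product bond order. Around the ring it finds a bond order of 1.30 for C3-C8 and a bond order of 1.48 for C3-C9, and toward nitrogen a bond order of 1.45 for C8-N7. On the place of the saddle point along the path, the blind forecast that the transition state would be central holds: the transition state is central.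

What remains is the energy. As a convention, barriers are counted from the minimum at the reactant end of the path; unless something else is named they are given in electronic energy, in the gas phase, at ωB97M-V/def2-TZVP//B3LYP-D3(BJ)/def2-SVP. Across the whole step the calculation gives a -16.2 kcal/mol reaction energy in electronic energy between the minima at the two ends of the path at ωB97M-V/def2-TZVP//B3LYP-D3(BJ)/def2-SVP in the gas phase. For the climb it gives a barrier in electronic energy above the minimum at the reactant end of the path at ωB97M-V/def2-TZVP//B3LYP-D3(BJ)/def2-SVP in the gas phase that comes to 14.1 kcal/mol. On this height, the blind forecast of 14.0 kcal/mol for the barrier in electronic energy above the minimum at the reactant end of the path at ωB97M-V/def2-TZVP//B3LYP-D3(BJ)/def2-SVP in the gas phase lies 0.1 kcal/mol under the calculated value and counts as a hit.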